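For the reaction `OC[c:4]1nc[cH:5][n:3][n:1]1.CC(=O)OCC[C:7]#[CH:6]>>CC(=O)OCC[c:7]1[c:4](CO)nc[cH:5][cH:6]1.[N:3]#[N:1]`, which bonds have to be made and broken, how far does the barrier of the step differ between two calculations on one set of geometries, and what is to be allowed for on a next step of its class? The bonds to be made are C4-C7 and C5-C6, and the bonds to be broken are C4-N1 and N3-C5. The step drawn here, read from left to right, is a Diels-Alder reaction of a triazine or pyridazine with an alkyne in which dinitrogen leaves in the same kinetic step. From the saddle point the path followed at this level leads down to the aromatic ring and dinitrogen and passes the bicyclic adduct's geometry without stopping at a minimum. The triazine `OC[c:4]1nc[cH:5][n:3][n:1]1` is a six-membered ring with three nitrogen atoms. Its ring runs from C4 to N1, N3 and C5, then on to an unlabelled carbon bearing hydrogen and an unlabelled nitrogen, which closes back to C4. C4 carries the hydroxymethyl group and C5 carries a hydrogen atom, while N1 and N3 are neighbours that bear no substituent. The alkyne `CC(=O)OCC[C:7]#[CH:6]` has a terminal carbon, C6, carrying a hydrogen atom and joined by the triple bond to C7. C7 carries a two-carbon chain that ends at the oxygen of an acetate ester. The labels pair C4 with C7, the substituted alkyne carbon, and C5 with C6, the terminal one. The atoms N1 and N3 depart as dinitrogen, `N#N`. The product `CC(=O)OCC[c:7]1[c:4](CO)nc[cH:5][cH:6]1` has a new pyridine ring, in which C4 bears the hydroxymethyl group and stands next to the ring nitrogen, C7 bears the ester chain, and C5 and C6 bear one hydrogen atom each. Both barriers are electronic energies in the gas phase, counted from the separated molecules, on geometries from B3LYP-D3(BJ)/def2-SVP. The barrier of this step: 13.7 kcal/mol at B3LYP-D3(BJ)/def2-SVP; 21.4 kcal/mol at ωB97M-V/def2-TZVP; the move, +7.7 kcal/mol. In its class 296 steps are computed alike, median move +4.1 kcal/mol; the middle eight tenths reach from +3.0 kcal/mol to +6.4 kcal/mol: this step lies over the upper end of that span. For a next step of this class computed alike, add the class's median to its barrier at B3LYP-D3(BJ)/def2-SVP and allow 2.3 kcal/mol either way for the barrier at ωB97M-V/def2-TZVP: in eight of ten cases or more a counted step stayed within the allowance. This step's own barriers, 13.7 kcal/mol at B3LYP-D3(BJ)/def2-SVP and 21.4 kcal/mol at ωB97M-V/def2-TZVP, differ by 7.7 kcal/mol; the sum with the median, 17.8 kcal/mol, is 3.6 kcal/mol off, outside the allowance. This step is one of the 296 steps counted.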